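`C[CH2:9][C@H:1](C=O)[O:7][C:8](C)=[O:4]`

Let us start with what is on the board. C1 carries the formyl group and the ester oxygen O7, and its neighbour C9 carries a methyl group and the hydrogen H9. O7 is bonded to C8, and C8 bears the carbonyl oxygen O4 and a methyl group. We write the step as `C[CH2:9][C@H:1](C=O)[O:7][C:8](C)=[O:4]>>C/[CH:9]=[CH:1]/C=O.C[C:8](=[O:7])[OH:4]`. The step drawn here, read from left to right, is an ester pyrolysis (syn elimination of an acid from a carboxylic or carbonic ester). Reading the two sides, H9-O4 forms, H9-C9 breaks and C1-O7 breaks. C9-C1 rises to a double bond, O7-C8 rises to a double bond, and C8-O4 drops to a single bond. At the transition state the reacting atoms form a ring of six atoms.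

What should all this cost? The forecaster reasoned that the barrier would come from the hydrogen transfer and the carbon-oxygen cleavage having to occur together in a cyclic transition state. It thought the ester a poor leaving group as well. The forecaster expected the formyl group on C1 and the methyl group on C9 to matter only in a small way. For the overall balance, the forecaster judged that losing H9-C9 and C1-O7 while gaining H9-O4 and the pi bond between C9 and C1 would come close to thermoneutral. It concluded that the electronic reaction energy should sit just on the positive side of balance.

Now we need a number, and first a convention: energies are given in electronic energy at ωB97M-V/def2-TZVP//B3LYP-D3(BJ)/def2-SVP in the gas phase, unless something else is named, and a barrier is counted from the reactant at its lowest located minimum. The saddle point stands at a 53.3 kcal/mol barrier in electronic energy above the reactant at its lowest located minimum at ωB97M-V/def2-TZVP//B3LYP-D3(BJ)/def2-SVP in the gas phase. The blind forecast of 44.0 kcal/mol for the barrier in electronic energy above the reactant at its lowest located minimum at ωB97M-V/def2-TZVP//B3LYP-D3(BJ)/def2-SVP in the gas phase came out 9.3 kcal/mol too low.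

Let us walk through the kinds of energy for this same saddle point. Zero-point energy enters first, and the calculation arrives at a 49.1 kcal/mol barrier in electronic energy with zero-point energy above the reactant at its lowest located minimum at ωB97M-V/def2-TZVP//B3LYP-D3(BJ)/def2-SVP in the gas phase. Enthalpy is next, with a 49.0 kcal/mol barrier in enthalpy above the reactant at its lowest located minimum at ωB97M-V/def2-TZVP//B3LYP-D3(BJ)/def2-SVP in the gas phase. For the next kind we need one definition: it is the height of the saddle point once the thermal and entropy terms are counted in, and it is the quantity that sets the rate of the step. The harmonic treatment gives a 49.2 kcal/mol barrier in free energy (harmonic, 1 atm) above the reactant at its lowest located minimum at ωB97M-V/def2-TZVP//B3LYP-D3(BJ)/def2-SVP in the gas phase. A change of standard state brings a 49.2 kcal/mol barrier in free energy (harmonic, 1 M) above the reactant at its lowest located minimum at ωB97M-V/def2-TZVP//B3LYP-D3(BJ)/def2-SVP in the gas phase. Low modes after Grimme bring a 49.2 kcal/mol barrier in free energy (low modes after Grimme, 1 atm) above the reactant at its lowest located minimum at ωB97M-V/def2-TZVP//B3LYP-D3(BJ)/def2-SVP in the gas phase. With that standard state changed as well, we arrive at a 49.2 kcal/mol barrier in free energy (low modes after Grimme, 1 M) above the reactant at its lowest located minimum at ωB97M-V/def2-TZVP//B3LYP-D3(BJ)/def2-SVP in the gas phase.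

So far each count starts from the reactant at its lowest located minimum. The minimum at the reactant end of the path is a starting point of its own, and from it we find a 53.3 kcal/mol barrier in electronic energy above the minimum at the reactant end of the path at ωB97M-V/def2-TZVP//B3LYP-D3(BJ)/def2-SVP in the gas phase.

Where does the step lead? We note a reaction energy in electronic energy between the minima at the two ends of the path at B3LYP-D3(BJ)/def2-SVP in the gas phase that comes to 8.2 kcal/mol. We then have a reaction energy in electronic energy between the minima at the two ends of the path at ωB97M-V/def2-TZVP//B3LYP-D3(BJ)/def2-SVP in the gas phase that comes to 8.6 kcal/mol. We finish with a reaction energy in electronic energy between the separate, relaxed molecules of the two sides at ωB97M-V/def2-TZVP//B3LYP-D3(BJ)/def2-SVP in the gas phase that comes to 11.9 kcal/mol. The blind forecast of 2.0 kcal/mol for the reaction energy in electronic energy between the separate, relaxed molecules of the two sides at ωB97M-V/def2-TZVP//B3LYP-D3(BJ)/def2-SVP in the gas phase came out 9.9 kcal/mol too low.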